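Notes to self on one elimination, `CC(C)[O-:1].[CH3:2][CH2:3][Br:4]>>CC(C)[OH:1].[CH2:2]=[CH2:3].[Br-:4]`. Reading the drawn structures: O1 is the anionic oxygen of `CC(C)[O-:1]` and sits on a carbon that carries two methyl groups. In `[CH3:2][CH2:3][Br:4]`, C3 bears Br4 and two hydrogens, and its neighbour C2 is the methyl carbon that holds H2. The new bond O1-H2 forms, H2-C2 breaks, C3-Br4 breaks, and C2-C3 rises to a double bond. Out come `CC(C)O`, `C=C` and `[Br-]`. The shape of the transition state is anti.

What would one say from the structures alone? The forecaster reasoned that an unbranched primary bromide offers nothing to stabilise the developing alkene. It thought the base was of middling strength, and it thought bromide on a primary carbon was only a middling leaving group. The forecaster concluded that the barrier should come out moderate. For the reaction energy the forecaster argued that moving the negative charge from oxygen to bromine would be favourable in a polar continuum, so it expected a clearly exothermic step.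

Convention for everything below: the level is ωB97M-V/def2-TZVP//B3LYP-D3(BJ)/ma-def2-SVP (no p functions on hydrogen) in a conductor-like polarizable continuum model of acetonitrile and the energies are given in electronic energy, unless something else is named; a barrier is counted from the separated molecules; the geometries were optimised in that medium too. For this saddle point the calculation finds a barrier of 9.6 kcal/mol in electronic energy above the separated molecules at ωB97M-V/def2-TZVP//B3LYP-D3(BJ)/ma-def2-SVP (no p functions on hydrogen) in a conductor-like polarizable continuum model of acetonitrile. On the height of the climb, the blind forecast of 24.0 kcal/mol for the barrier in electronic energy above the separated molecules at ωB97M-V/def2-TZVP//B3LYP-D3(BJ)/ma-def2-SVP (no p functions on hydrogen) in a conductor-like polarizable continuum model of acetonitrile lies 14.4 kcal/mol over the calculated value. The two sides of the equation are separated by a reaction energy of -37.2 kcal/mol in electronic energy between the separate, relaxed molecules of the two sides at ωB97M-V/def2-TZVP//B3LYP-D3(BJ)/ma-def2-SVP (no p functions on hydrogen) in a conductor-like polarizable continuum model of acetonitrile. The blind forecast of -15.0 kcal/mol for the reaction energy in electronic energy between the separate, relaxed molecules of the two sides at ωB97M-V/def2-TZVP//B3LYP-D3(BJ)/ma-def2-SVP (no p functions on hydrogen) in a conductor-like polarizable continuum model of acetonitrile lies 22.2 kcal/mol over the calculated value.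

Now the same saddle point in other kinds of energy. With the vibrational ground level included, going from electronic energy to electronic energy with zero-point energy at B3LYP-D3(BJ)/ma-def2-SVP (no p functions on hydrogen) in a conductor-like polarizable continuum model of acetonitrile lowers the barrier, counted from the separated molecules, by 2.1 kcal/mol. The thermal step comes next: going from electronic energy to enthalpy at B3LYP-D3(BJ)/ma-def2-SVP (no p functions on hydrogen) in a conductor-like polarizable continuum model of acetonitrile lowers the barrier, counted from the separated molecules, by 1.9 kcal/mol. The free-energy version I will quote is a barrier of 16.9 kcal/mol in free energy (harmonic, 1 atm) above the separated molecules at ωB97M-V/def2-TZVP//B3LYP-D3(BJ)/ma-def2-SVP (no p functions on hydrogen) in a conductor-like polarizable continuum model of acetonitrile. Treating the soft vibrations differently leaves a barrier of 18.5 kcal/mol in free energy (low modes after Grimme, 1 atm) above the separated molecules at ωB97M-V/def2-TZVP//B3LYP-D3(BJ)/ma-def2-SVP (no p functions on hydrogen) in a conductor-like polarizable continuum model of acetonitrile. The standard state of a free energy for dissolved species is the reference concentration at which every species is counted, in place of a reference gas pressure. After that change of reference the harmonic value is a barrier of 15.0 kcal/mol in free energy (harmonic, 1 M) above the separated molecules at ωB97M-V/def2-TZVP//B3LYP-D3(BJ)/ma-def2-SVP (no p functions on hydrogen) in a conductor-like polarizable continuum model of acetonitrile, and the other treatment has a barrier of 16.6 kcal/mol in free energy (low modes after Grimme, 1 M) above the separated molecules at ωB97M-V/def2-TZVP//B3LYP-D3(BJ)/ma-def2-SVP (no p functions on hydrogen) in a conductor-like polarizable continuum model of acetonitrile.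

Finally the level of theory, geometries untouched: keeping the structures of the saddle point and of the minima on both sides as B3LYP-D3(BJ)/ma-def2-SVP (no p functions on hydrogen) gave them, the barrier in electronic energy above the separated molecules in a conductor-like polarizable continuum model of acetonitrile is 6.7 kcal/mol at B3LYP-D3(BJ)/ma-def2-SVP (no p functions on hydrogen), 4.2 kcal/mol at B3LYP-D3(BJ)/def2-TZVP, 8.8 kcal/mol at ωB97X-D/def2-TZVP and 9.6 kcal/mol at ωB97M-V/def2-TZVP.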